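The question: how high is the barrier of the step `C[C:3]([CH:7]=[CH2:8])=[CH2:2].Clc1ccccc1[CH:6]=[O:5]>>C[C:3]1=[CH:7][CH2:8][C@@H:6](c2ccccc2Cl)[O:5][CH2:2]1` at each of six levels of theory, and how far does the number differ from level to level?

In the first molecule, C3 carries a methyl group and is double-bonded to the methylene end C2; its other neighbour, C7, is double-bonded to the methylene end C8. In the second molecule, the aldehyde carbon C6 carries a benzene ring with a chlorine on the neighbouring ring carbon, and its oxygen is O5. Reading the two sides of the drawing against each other, C8-C6 forms and C2-O5 forms. C7-C3 rises to a double bond, while C8-C7 drops to a single bond, C3-C2 drops to a single bond and C6-O5 drops to a single bond. As drawn, from left to right, this step is a hetero-Diels-Alder reaction of a diene with a heterodienophile. The transition state is exo, and at this saddle point the reacting atoms form a ring of six atoms.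

The saddle point and the minima on both sides were optimised at B3LYP-D3(BJ)/def2-SVP; every other level is a single point on those structures. What does going to each of the other levels do to the barrier? What are the barriers themselves, and what are the reaction energies? The setting, unless another is named: electronic energy, B3LYP-D3(BJ)/def2-SVP, the gas phase, with a barrier measured from the separated molecules.

Two levels share a basis set, and they come first: from B3LYP-D3(BJ)/def2-SVP to B3LYP/6-31G(d)//B3LYP-D3(BJ)/def2-SVP the barrier, counted from the separated molecules, rises by 8.1 kcal/mol; both barriers are in electronic energy in the gas phase. For the second of these, from B3LYP-D3(BJ)/def2-SVP to M06-2X/6-31G(d)//B3LYP-D3(BJ)/def2-SVP the barrier, counted from the separated molecules, rises by 2.4 kcal/mol; both barriers are in electronic energy in the gas phase. The next level keeps the basis set of the geometry's own level: from B3LYP-D3(BJ)/def2-SVP to PBE0-D3(BJ)/def2-SVP//B3LYP-D3(BJ)/def2-SVP the barrier, counted from the separated molecules, falls by 2.0 kcal/mol; both barriers are in electronic energy in the gas phase. The remaining two levels each bring a functional and a basis set of their own: from B3LYP-D3(BJ)/def2-SVP to ωB97M-V/def2-TZVP//B3LYP-D3(BJ)/def2-SVP the barrier, counted from the separated molecules, rises by 6.0 kcal/mol; both barriers are in electronic energy in the gas phase. For the remaining level, from B3LYP-D3(BJ)/def2-SVP to ωB97X-D/6-311+G(d,p)//B3LYP-D3(BJ)/def2-SVP the barrier, counted from the separated molecules, rises by 6.2 kcal/mol; both barriers are in electronic energy in the gas phase.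

As for the barriers themselves, keeping the structures of the saddle point and of the minima on both sides as B3LYP-D3(BJ)/def2-SVP gave them, the barrier in electronic energy above the separated molecules in the gas phase is 20.5 kcal/mol at B3LYP-D3(BJ)/def2-SVP, 28.6 kcal/mol at B3LYP/6-31G(d), 22.9 kcal/mol at M06-2X/6-31G(d), 18.5 kcal/mol at PBE0-D3(BJ)/def2-SVP, 26.5 kcal/mol at ωB97M-V/def2-TZVP and 26.7 kcal/mol at ωB97X-D/6-311+G(d,p).

Now the reaction energies, in the same order of levels. The step from the two molecules to the ring carries a -25.7 kcal/mol reaction energy in electronic energy between the separate, relaxed molecules of the two sides at B3LYP-D3(BJ)/def2-SVP in the gas phase. Beside it stands a -18.5 kcal/mol reaction energy in electronic energy between the separate, relaxed molecules of the two sides at B3LYP/6-31G(d)//B3LYP-D3(BJ)/def2-SVP in the gas phase. Next comes a -32.0 kcal/mol reaction energy in electronic energy between the separate, relaxed molecules of the two sides at M06-2X/6-31G(d)//B3LYP-D3(BJ)/def2-SVP in the gas phase. The calculation then has a -34.7 kcal/mol reaction energy in electronic energy between the separate, relaxed molecules of the two sides at PBE0-D3(BJ)/def2-SVP//B3LYP-D3(BJ)/def2-SVP in the gas phase. Then there is a -27.1 kcal/mol reaction energy in electronic energy between the separate, relaxed molecules of the two sides at ωB97M-V/def2-TZVP//B3LYP-D3(BJ)/def2-SVP in the gas phase. The ring closes the series with a -26.2 kcal/mol reaction energy in electronic energy between the separate, relaxed molecules of the two sides at ωB97X-D/6-311+G(d,p)//B3LYP-D3(BJ)/def2-SVP in the gas phase.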